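In `C[S@:9]([CH2:1][C:7](c1cccc(C#N)c1)=[CH2:6])=[O:8]>>C[S:9][O:8][CH2:6][C:7](c1cccc(C#N)c1)=[CH2:1]`, the sulfur S9 carries a methyl group, the oxygen O8 and the methylene carbon C1. C1 is joined to C7, and C7 bears an aryl ring with a cyano group as well as the terminal methylene carbon C6. The allyl chain therefore links S9 through C1 and C7 to C6, and the oxygen on sulfur is the atom that reaches C6. As drawn, from left to right, this step is a [2,3]-sigmatropic rearrangement of an allylic sulfoxide or selenoxide (the Mislow-Evans type).

Across the arrow, C6-O8 forms and C1-S9 breaks. C7-C1 rises to a double bond, C6-C7 drops to a single bond, and S9-O8 drops to a single bond. In the product, O8 stands between S9 and C6, and C1 has become the terminal methylene carbon. At the transition state, the reacting atoms S9, O8, C6, C7 and C1 form a ring of five atoms.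

How high is the saddle point on this path? From which starting point is that height taken? And how far does the number depend on the method that supplies the energy? For what comes next, energies are given in electronic energy at ωB97M-V/def2-TZVP//B3LYP-D3(BJ)/def2-SVP in the gas phase, unless something else is named, and a barrier is counted from the reactant at its lowest located minimum. The rearrangement meets a 24.3 kcal/mol barrier in electronic energy above the reactant at its lowest located minimum at ωB97M-V/def2-TZVP//B3LYP-D3(BJ)/def2-SVP in the gas phase.

The path also has a minimum of its own on the reactant side, and this is a second starting point for the count. From there, the calculation has a 24.3 kcal/mol barrier in electronic energy above the minimum at the reactant end of the path at ωB97M-V/def2-TZVP//B3LYP-D3(BJ)/def2-SVP in the gas phase.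

Now the method. The structures stay as they are, and only the energy evaluated on them changes. With the saddle point and the minima on both sides kept as optimised at B3LYP-D3(BJ)/def2-SVP, the barrier in electronic energy above the reactant at its lowest located minimum in the gas phase comes to 11.8 kcal/mol at B3LYP-D3(BJ)/def2-SVP, 18.7 kcal/mol at M06-2X/6-311+G(d,p), 14.7 kcal/mol at PBE0-D3(BJ)/def2-SVP, 24.9 kcal/mol at ωB97X-D/def2-TZVP and 24.3 kcal/mol at ωB97M-V/def2-TZVP. Each of these values can also be set against the level of the geometry. In one comparison, going from B3LYP-D3(BJ)/def2-SVP to PBE0-D3(BJ)/def2-SVP//B3LYP-D3(BJ)/def2-SVP, in electronic energy in the gas phase, raises the barrier, counted from the reactant at its lowest located minimum, by 2.9 kcal/mol. In a second, going from B3LYP-D3(BJ)/def2-SVP to M06-2X/6-311+G(d,p)//B3LYP-D3(BJ)/def2-SVP, in electronic energy in the gas phase, raises the barrier, counted from the reactant at its lowest located minimum, by 6.9 kcal/mol. In a third, going from B3LYP-D3(BJ)/def2-SVP to ωB97X-D/def2-TZVP//B3LYP-D3(BJ)/def2-SVP, in electronic energy in the gas phase, raises the barrier, counted from the reactant at its lowest located minimum, by 13.1 kcal/mol.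

That leaves the far end of the path, where the new carbon-oxygen bond stands in the product. The step has a reaction energy of -10.9 kcal/mol in electronic energy between the minima at the two ends of the path at B3LYP-D3(BJ)/def2-SVP in the gas phase. It also has a reaction energy of 0.1 kcal/mol in electronic energy between the minima at the two ends of the path at ωB97M-V/def2-TZVP//B3LYP-D3(BJ)/def2-SVP in the gas phase.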